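Which bonds have to be made and broken in `C[O:7][C:3][CH2:6]c1cccnc1>>C[O:7]/[CH:3]=[CH:6]\c1cccnc1`? H6-C3 is the new bond on the product side, and H6-C6 is the one that is gone. H6 passes from C6 to the neighbouring carbon C3.

The step drawn here, read from left to right, is a 1,2-shift of hydrogen in a singlet carbene.

What is the molecule on the left? `C[O:7][C:3][CH2:6]c1cccnc1` is a neutral carbene. Its carbene centre is C3, which bears no hydrogen and carries a methoxy group through O7.

What sits at the carbon that gives up H6? On the left, C6 is a methylene carbon. It bears H6, a second hydrogen and a pyridine ring, joined at the ring carbon meta to the nitrogen.

What is the molecule on the right? `C[O:7]/[CH:3]=[CH:6]\c1cccnc1` is an enol ether, an isomer of the carbene, and it has no carbene centre. C3 now bears the former H6, and C6-C3, drawn single on the left, rises to a double bond. C6 has one hydrogen on this side.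

How does the drawing arrange that double bond? The methoxy group on C3 and the pyridine ring on C6 stand cis to each other across C6-C3, which places H6 cis to the hydrogen on C6.

In this class one molecule becomes another; energies, geometries and harmonic frequencies alike come from B3LYP-D3(BJ)/def2-SVP, gas phase; both reaction energies are differences between the reactant and the product, each at its lowest located minimum, product side less reactant side; free energies are for ideal gases at 298.15 K, each species at 1 atm. A correction of +0.9 kcal/mol leads from this step's reaction energy of -55.1 kcal/mol in electronic energy to -54.2 kcal/mol in free energy. This correction is made of +1.1 kcal/mol in zero-point energy and thermal enthalpy and -0.2 kcal/mol in the entropy term. Leaving the class aside and counting all 14,077 computed steps in which one molecule becomes another, none larger than 26 non-hydrogen atoms, the middle one of the corrections is 0.0 kcal/mol; four in five stay between -1.7 kcal/mol and +2.8 kcal/mol; without a class to go by, the estimate is the electronic reaction energy itself, give or take 2.8 kcal/mol. Counting this class alone, 117 steps give a median correction of +1.7 kcal/mol, four in five between +0.3 kcal/mol and +2.8 kcal/mol; the step told here stands inside that range. For a further step of the class: add 1.7 kcal/mol to its electronic reaction energy to obtain the one in free energy; margin 1.4 kcal/mol, as far as that range reaches from the median; the margins told here describe the correction's spread, not the reaction energy's accuracy. Worked on this step, the rule by the count of molecules keeps -55.1 kcal/mol; computed: -54.2 kcal/mol; 0.9 kcal/mol apart, inside the count's margin of 2.8 kcal/mol. The class's rule yields -55.1 kcal/mol plus 1.7 kcal/mol, that is -53.4 kcal/mol, and leaves 0.8 kcal/mol to the computed -54.2 kcal/mol: inside the class's margin of 1.4 kcal/mol; on this step the class's rule is the closer of the two.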